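What has to be made and broken in `CCC(=O)c1cc[c:6]([O:5][C:1](OC)=[S:9])cc1>>CCC(=O)c1cc[c:6]([S:9][C:1](OC)=[O:5])cc1`?

Start with the two bonds that the drawing marks: C6-S9 has to be made, and C6-O5 has to be broken. As drawn, from left to right, this step is a 1,3 shift of an aryl group from oxygen to sulfur in O-aryl thiono compounds. Now take the two sides one at a time, and read each from its structure. On the left stands a benzene ring with two substituents para to each other. One is a propanoyl group, an ethyl ketone joined to the ring through its carbonyl carbon. The other begins at the ring carbon C6, which carries O5. O5 bridges C6 and C1. C1 has three partners: O5 by a single bond, the oxygen of a methoxy group by a single bond, and S9 by a double bond. S9 is terminal, bonded to C1 alone. This molecule is a thionocarbonate. On the right, C6 carries S9, and S9 bridges C6 and C1. O5 is now the terminal atom, bonded to C1 alone. At C1 the drawing changes as well: O5-C1 rises to a double bond, and C1-S9 drops to a single bond. This molecule is a thiocarbonate, with a carbonyl group at C1, and it is an isomer of the one on the left. C6 is an aromatic carbon bearing no hydrogen on either side.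

A reaction energy is the difference between the reactant and the product, each at its lowest located minimum; the geometries come from B3LYP-D3(BJ)/def2-SVP and stay the same at both levels; the energies are electronic, in the gas phase. For this step the calculation gives a reaction energy of -14.6 kcal/mol at M06-2X/def2-TZVP and of -15.7 kcal/mol at ωB97M-V/def2-TZVP: the reaction energy shifts by -1.1 kcal/mol. In this class, with 253 steps counted, the shift has a median of -1.2 kcal/mol, eight of ten from -1.5 kcal/mol to -1.1 kcal/mol; among those counted, this step lies at the upper end of that span. With a further step of this class in hand, take 1.2 kcal/mol off the value at M06-2X/def2-TZVP, and the result estimates that step's reaction energy at ωB97M-V/def2-TZVP, with a margin of 0.3 kcal/mol, that span's farthest reach from its median; the margin tells how well the one level can stand in for the other in this class, not how accurate either is. Applied to this step, the rule turns -14.6 kcal/mol into -15.8 kcal/mol (less 1.2 kcal/mol), where ωB97M-V/def2-TZVP gives -15.7 kcal/mol, a gap of 0.1 kcal/mol, inside the margin; taken over unchanged, the value at M06-2X/def2-TZVP would lie 1.1 kcal/mol from the one at ωB97M-V/def2-TZVP.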